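Bonds first, and here is the step to read: `[Ni:6]([CH2:4][CH2:3]c1cc(c(Cl)s1)-c1nc(sc1)-c1ccccc1F)([Cl:1])<-[P:2](C1CCCCC1)(C1CCCCC1)C1CCCCC1>>[NiH:6]<-1(<-[P:2](C2CCCCC2)(C2CCCCC2)C2CCCCC2)(<-[CH:3](=[CH2:4]1)c1sc(c(c1)-c1csc(-c2c(F)cccc2)n1)Cl)[Cl:1]`

By the drawing, Ni6-H3 forms while C3-H3 breaks; C3 joins Ni6 as part of the bound alkene. As drawn, the step is a beta-hydride elimination at nickel. Arrows mark atoms through which ligands lend electrons to the metal, and neighbouring carbons with arrows are held side-on as one unit. Geometries and energies were computed with a neural network potential, OrbMol v2. Now read the metal off the drawing. At the start Ni6 bears tricyclohexylphosphine and chloride. Ni6 is also bonded to C4, and C4 to C3. C3 carries a thiophene ring with a chlorine on it, and that thiophene also bears a thiazole ring, which in turn holds a fluorophenyl group. At the start H3 and C3 are held by Ni6 in an agostic contact, which the drawing leaves out. The complex was taken as a singlet throughout.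

The forecaster saw the structures, the type of step, the method and a remark on the start, but no number. The forecaster read the start as a tight agostic complex with C3-H3 leaning into the open site on Ni6, which left no ligand to shed and no rotation to make. The forecaster then reasoned that the step was only a short slide of H3 from C3 to the metal, with C3 drawing in toward Ni6 as C3-C4 took on alkene character, and it judged the barrier small, since the cost of reaching the metal had been paid in the starting minimum. The phosphine seemed a strong donor that kept the metal open apart from the agostic contact and supported a compact geometry, though its bulk might resist bringing the alkene side-on a little. Its push across the metal was judged to weaken the bond from Ni6 to C4 and to help that carbon become an alkene contact, and the eventual site of the hydride, competing with chloride and the alkene, seemed acceptable. Chloride counted as a modest donor and the neutral metal as less electrophilic than a cationic one, so the agostic contact was taken as strong but not extreme. The chlorothienyl group on C3 was thought to conjugate with the growing alkene and to stabilise any slight positive charge at C3 as hydride left, lowering the barrier a little, while its size added only mild strain and the remote aryl thiazole hardly mattered. The saddle was pictured as late in bond terms, as nickel-hydrogen contacts were already short in the agostic state, with the hydrogen sitting almost at a finished hydride.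

Now the calculation, starting with the hydrogen in motion. At the outset Ni6-H3 is 1.60 Å, at the top 1.45 Å, at the finish 1.45 Å. For Ni6-H3 at the saddle the forecast stood at 1.47 Å, 0.02 Å too long. At the outset C3-H3 comes to 1.24 Å, and the saddle-point length of C3-H3 is left out, as the method fixes it less well. Next, the carbons that turn into the alkene. Ni6-C3 is 2.11 Å at the outset, and at the outset Ni6-C4 is 1.89 Å, at the top 2.01 Å. C4-C3 is 1.47 Å at the outset, 1.39 Å at the top and 1.36 Å at the finish. Then the ligands. Ni6-P2 passes from 2.27 Å through 2.19 Å at the top to 2.14 Å, while Ni6-Cl1 reads 2.21 Å at the top, against 2.17 Å at the outset and 2.23 Å at the finish.

On to the energies. OrbMol v2 imitates ωB97M-V/def2-TZVPD; a small network taught at that level on like steps corrected the electronic energies. Zero-point energy is left out of the electronic energies, and a hydrogen moves in this step. Numbers mean gas-phase electronic energy, counted from the first minimum. The profile passes over a saddle point 2.3 kcal/mol above the start. One starting conformer underlies the barrier. The guess of 6.0 kcal/mol for the barrier came out 3.7 kcal/mol too high. The end lies at -0.1 kcal/mol against the start, which counts as level. Worth writing in the margin: in one direction, forward or back, the barrier lies near the method's error. On Ni6, C4 lies opposite P2 at the start and the former H3 opposite Cl1 at the end; rearranged forms were left out. The remaining steps of the cycle were left out.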